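How high is the barrier for this step? We start at the board with the drawing: `[Rh+2:6]<-1<-2<-3<-4(<-[n:5]5cc6ccc(nc6cc5-c5[cH:4]c(OC)cc(c5)OC)C)([O:3]C(=[O:1])C)<-[c]5([c]4([c]1([c]3([c-]25C)C)C)C)C>>[Rh+2:6]<-1<-2<-3<-4<-5([c:4]6c(OC)cc(OC)cc6-c6[n:5]5cc5ccc(C)nc5c6)(<-[c-]5([c]4(C)[c]3([c]1(C)[c]25C)C)C)<-[O:3]=C(C)[OH:1]`. What happens here is a carbon-hydrogen cleavage at rhodium in which a bound carboxylate takes the hydrogen. An arrow marks a ligand atom that lends electrons to the metal, and arrows from neighbouring carbons stand for one side-on hold. A neural network potential named OrbMol v2 supplied both geometries and energies. At the start Rh6 bears pentamethylcyclopentadienyl and acetate. N5, a ring nitrogen in a fused bicycle that also carries a methyl group, lends to Rh6 as well, and the carbon beside N5 holds the aryl ring containing C4. On that aryl ring C4 bears H4, one methoxy group sits next to C4, and the other sits para to it. O3 is the acetate oxygen on the metal, and O1 is its carbonyl oxygen. It is not drawn, but at the start C4 is in contact with Rh6. In the drawing Rh6-C4 and H4-O1 form while C4-H4 breaks. At the end the drawing has acetic acid on Rh6 through its carbonyl oxygen O3. The complex holds a single positive charge in all, and the counterion was left out. Opening the carboxylate chelate comes before this step and is not in the barrier.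

A forecaster was given the structures, the kind of step and a remark on the starting form, and no number. It reasoned that the methylated ring donated strongly and took up room, that the cationic charge kept the metal electrophilic, and that N5 anchored the aryl group with C4 already against Rh6 in a preorganised chelate, while the acetate, held through O3, aimed O1 at H4. Much of the cost of assembly looked already paid, and the forecaster took the barrier to be modest. C4 seemed unusually electron-rich, with one methoxy group beside it and the other para, ready to donate to Rh6 and lend the saddle point some arenium character, though the neighbouring methoxy group added crowding that offset part of this help. At the transition state it pictured Rh6-C4 as almost formed and C4-H4 as substantially stretched, with the hydrogen roughly midway but still nearer carbon. For the product it weighed the strong metal-aryl bond gained against the anionic oxygen donor lost and some crowding from the ortho methoxy group, and it settled on a mildly downhill step.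

Now we open the calculation and write its energies on the board. OrbMol v2 was fitted to ωB97M-V/def2-TZVPD; a small network taught at that level on similar steps corrected its electronic energies. The electronic energies contain no zero-point energy, while a hydrogen moves in this step. Numbers mean gas-phase electronic energy, counted from the starting minimum. We find a saddle point 6.6 kcal/mol above the start. The path started from one initial conformer. On the barrier the forecaster gave 10.0 kcal/mol, which is 3.4 kcal/mol too high. The step ends 5.3 kcal/mol below its start. From these energies we also read a barrier of 11.9 kcal/mol for the way back. The forecast of -5.0 kcal/mol for end minus start came out 0.3 kcal/mol too high.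

Next we walk through the geometry, beginning with the atoms around the metal. Rh6-O3 is 2.06 Å at the start, 2.11 Å in the transition structure and 2.18 Å at the end. At the transition state the angle N5-Rh6-C4 is 77°, at the end 78°. The angle O3-Rh6-C4 measures 97° in the transition state. We turn to the hydrogen in transit and the atoms on either side of it. At the saddle point H4-O1 is 1.29 Å, at the end 0.99 Å. At the saddle point the angle C4-H4-O1 comes to 176°. Last come the bonds the forecaster pictured. At the saddle point Rh6-C4 comes to 2.15 Å; it is 2.41 Å at the start and 2.04 Å at the end. The guess for Rh6-C4 in the transition state, 2.18 Å, was 0.03 Å too long. At the start C4-H4 is 1.09 Å, at the transition state 1.33 Å. The guess of 1.33 Å for C4-H4 at the transition state met the computed value.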